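In `C[CH:4]1OC(N)[C:7]1=O.[CH4:3]>>C[CH2:4]OC(N)[C:7](=O)[CH3:3]`, C4-H3 and C3-C7 have to form while C3-H3 and C4-C7 have to break: what does the barrier of this step come to in two kinds of calculation, and what do I allow for on a next step like it?

A carbon-carbon bond forms, a carbon-hydrogen bond forms, a carbon-carbon bond breaks and a carbon-hydrogen bond breaks: this step and the other members of its class, steps that start from two molecules, taken from a public data set and computed anew, share this pattern of bonds. Membership goes by the changing bonds and by which of them share an atom, not by what else the molecules bear; the largest member has 10 non-hydrogen atoms.

Let us read the two molecules as drawn. One is a four-membered cyclic ether with a ketone in the ring. Its ring runs from C4 through the ring oxygen to a carbon bearing an amino group and a hydrogen, then on to C7 and back to C4. C4 carries a methyl group and one hydrogen, and C7 is the ketone carbon, double-bonded to its oxygen. The other molecule is methane, where C3 carries H3 and three further hydrogens. The bond C4-C7 is a ring bond, and its loss opens the ring. At the saddle point the reacting atoms C3, H3, C4 and C7 form a ring of four atoms. The product is an open chain. With the new bond C3-C7, the ketone carbon C7 bears a methyl group, and with the new bond C4-H3, C4 is the methylene carbon of an ethyl group on the ether oxygen.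

Geometries from B3LYP-D3(BJ)/def2-SVP; on them electronic energies in the gas phase, barriers from the separated molecules. The barrier of this step: 75.4 kcal/mol at B3LYP-D3(BJ)/def2-SVP; 79.7 kcal/mol at ωB97M-V/def2-TZVP; the move, +4.3 kcal/mol. In its class, 86 steps computed alike, the same change comes to +5.7 kcal/mol in the median and to between +4.0 kcal/mol and +8.3 kcal/mol in eight of ten: this step lies inside that span. For a next step computed alike expect the barrier at ωB97M-V/def2-TZVP within 2.6 kcal/mol of its barrier at B3LYP-D3(BJ)/def2-SVP plus the class's median: it held in eight of ten or more of these steps. Taken as it is, this step's barrier at B3LYP-D3(BJ)/def2-SVP misses the one at ωB97M-V/def2-TZVP by 4.3 kcal/mol; with the median added it reads 81.1 kcal/mol and misses by 1.4 kcal/mol: within the allowance. This step belongs to the 86 steps counted.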